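`CC(C)(C)[C:9]1=[C:1](Cl)[C:4](=O)[C:3](=[O:7])[N:2]1C`

I go round the ring atom by atom. N2 carries a methyl group. C9 sits next to N2 and carries a tert-butyl group. C1 carries the chlorine. C3 and C4 are neighbouring carbonyl carbons, and O7 is the oxygen on C3. C3 lies between N2 and C4. The molecule is a five-membered ring.

I write the step down: `CC(C)(C)[C:9]1=[C:1](Cl)[C:4](=O)[C:3](=[O:7])[N:2]1C>>CC(C)(C)/[C:9](=[N:2]\C)[C:1](Cl)=[C:4]=O.[C-:3]#[O+:7]`

The step drawn here, read from left to right, is a loss of carbon monoxide from a pyrrole-2,3-dione to an imidoylketene.

Now I read the changes off the drawing. Two bonds break: N2-C3 and C3-C4. C3 leaves with O7 as carbon monoxide, and C3-O7 rises to a triple bond. N2-C9 rises to a double bond. C4-C1 rises to a double bond. C1-C9 drops to a single bond. An open chain remains, with the nitrogen at one end and the ketene at the other.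

What will this cost? The forecaster reasoned that the step would cost electronic energy because two sigma bonds would be given up for one new pi bond and a tighter carbon monoxide bond. The forecaster assumed that opening the ring would give no large return. The forecaster judged that a barrier would have to be paid and that the products would lie above the reactant.

I fix my terms now. Unless something else is named, an energy here is an electronic energy at ωB97M-V/def2-TZVP on geometries from B3LYP-D3(BJ)/def2-SVP in the gas phase and a barrier is counted from the reactant at its lowest located minimum.

The climb to the saddle point comes out as a 52.2 kcal/mol barrier at ωB97M-V/def2-TZVP//B3LYP-D3(BJ)/def2-SVP in the gas phase, in electronic energy, above the reactant at its lowest located minimum.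

The blind forecast of 37.0 kcal/mol for the barrier in electronic energy above the reactant at its lowest located minimum at ωB97M-V/def2-TZVP//B3LYP-D3(BJ)/def2-SVP in the gas phase lies 15.2 kcal/mol under the calculated value.

That was the bare electronic energy. I now walk through the other kinds, one at a time. With zero-point energy included, I have a 48.4 kcal/mol barrier at ωB97M-V/def2-TZVP//B3LYP-D3(BJ)/def2-SVP in the gas phase, in electronic energy with zero-point energy, above the reactant at its lowest located minimum. Enthalpy comes out as a 49.3 kcal/mol barrier at ωB97M-V/def2-TZVP//B3LYP-D3(BJ)/def2-SVP in the gas phase, in enthalpy, above the reactant at its lowest located minimum. Free energy is next, and I write down a 46.9 kcal/mol barrier at ωB97M-V/def2-TZVP//B3LYP-D3(BJ)/def2-SVP in the gas phase, in free energy (harmonic, 1 atm), above the reactant at its lowest located minimum.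

The soft vibrations need a word. The treatment of low modes after Grimme gives each vibration an entropy between that of a harmonic oscillator and that of a free rotor, closer to the rotor the softer the vibration, while zero-point energy and enthalpy stay harmonic. With that treatment I reach a 47.3 kcal/mol barrier at ωB97M-V/def2-TZVP//B3LYP-D3(BJ)/def2-SVP in the gas phase, in free energy (low modes after Grimme, 1 atm), above the reactant at its lowest located minimum.

The standard state is the last thing to change. The harmonic treatment then gives a 46.9 kcal/mol barrier at ωB97M-V/def2-TZVP//B3LYP-D3(BJ)/def2-SVP in the gas phase, in free energy (harmonic, 1 M), above the reactant at its lowest located minimum. The Grimme treatment gives a 47.3 kcal/mol barrier at ωB97M-V/def2-TZVP//B3LYP-D3(BJ)/def2-SVP in the gas phase, in free energy (low modes after Grimme, 1 M), above the reactant at its lowest located minimum.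

Now I keep the structures and swap the method. Keeping the structures of the saddle point and of the minima on both sides as B3LYP-D3(BJ)/def2-SVP gave them, the barrier in electronic energy above the reactant at its lowest located minimum in the gas phase is 55.1 kcal/mol at B3LYP-D3(BJ)/def2-SVP, 53.7 kcal/mol at B3LYP/6-31G(d), 54.8 kcal/mol at M06-2X/6-31G(d), 61.5 kcal/mol at ωB97X-D/def2-SVP and 52.2 kcal/mol at ωB97M-V/def2-TZVP.

Next I hold each method against the one that made the geometries. From B3LYP-D3(BJ)/def2-SVP to B3LYP/6-31G(d)//B3LYP-D3(BJ)/def2-SVP the barrier, counted from the reactant at its lowest located minimum, falls by 1.4 kcal/mol; both barriers are in electronic energy in the gas phase. From B3LYP-D3(BJ)/def2-SVP to M06-2X/6-31G(d)//B3LYP-D3(BJ)/def2-SVP the barrier, counted from the reactant at its lowest located minimum, moves by 0.3 kcal/mol: the two values count as about the same; both barriers are in electronic energy in the gas phase. From B3LYP-D3(BJ)/def2-SVP to ωB97X-D/def2-SVP//B3LYP-D3(BJ)/def2-SVP the barrier, counted from the reactant at its lowest located minimum, rises by 6.4 kcal/mol; both barriers are in electronic energy in the gas phase.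

Where does the step lead? I take the reaction energy last.

The step has a reaction energy of 36.5 kcal/mol at ωB97M-V/def2-TZVP//B3LYP-D3(BJ)/def2-SVP in the gas phase, in electronic energy, between the minima at the two ends of the path. Its path also shows a reaction energy of 44.4 kcal/mol at B3LYP-D3(BJ)/def2-SVP in the gas phase, in electronic energy, between the minima at the two ends of the path. The two sides carry a reaction energy of 38.8 kcal/mol at ωB97M-V/def2-TZVP//B3LYP-D3(BJ)/def2-SVP in the gas phase, in electronic energy, between the separate, relaxed molecules of the two sides.

The blind forecast of 9.0 kcal/mol for the reaction energy in electronic energy between the separate, relaxed molecules of the two sides at ωB97M-V/def2-TZVP//B3LYP-D3(BJ)/def2-SVP in the gas phase lies 29.8 kcal/mol under the calculated value.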